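Faced with the step `C[C@@:6]12[C@@H](CC#N)C[C@@H:5]([CH:7]=[N:1]1)[N:2]=[N:9]2>>C[C:6]1=[N:1][CH:7]=[CH:5]C[C@@H]1CC#N.[N:2]#[N:9]`, the forecaster thought of dinitrogen as an extremely stable fragment to lose. The step drawn here, read from left to right, is a retro-Diels-Alder loss of dinitrogen from the bicyclic adduct of an azine and an alkene.

The structures can be read directly. N2 and N9 form a two-nitrogen bridge between C5 and C6. C6 carries a methyl group and is bonded to N1, the nitrogen end of the imine. C5 carries one hydrogen and is bonded to C7, the carbon end of that imine. The side chain with the cyano group stands on the ring carbon next to C6. As drawn, C6-N9 and N2-C5 break, and N2 and N9 leave as dinitrogen, with N2-N9 rising from a double to a triple bond. The six-membered ring that remains, `C[C:6]1=[N:1][CH:7]=[CH:5]C[C@@H]1CC#N`, has a double bond between C6 and N1 and another between C5 and C7, while C7-N1 drops to a single bond.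

The forecaster expected a large driving force from the free dinitrogen and the new conjugation. It reasoned that the transition state should sit on the reactant side of the path. The new double bonds should be still unformed there. An early transition state was therefore expected. The two breaking bonds were not expected to be equivalent. The forecaster argued that C6 was quaternary and bore the methyl group. It reasoned that loosening C6-N9 would leave a radical-like site that the neighbouring nitrogen lone pair could stabilise. The forecaster pictured C5 as a simple methine whose site would enjoy allylic delocalisation. C6-N9 should therefore stretch further than N2-C5 at the transition state. The forecaster judged the cyano side chain too remote to influence the barrier. It reasoned that loss of dinitrogen from this bridged framework would go readily.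

The calculation locates a saddle point with a single imaginary frequency of 500i cm-1, and the path runs in one stage. Barriers are counted from the reactant at its lowest located minimum; unless something else is named they are given in free energy (harmonic, 1 M), in the gas phase, at ωB97M-V/def2-TZVP//B3LYP-D3(BJ)/def2-SVP. The step comes with a reaction energy in free energy (harmonic, 1 M) between the separate, relaxed molecules of the two sides at ωB97M-V/def2-TZVP//B3LYP-D3(BJ)/def2-SVP in the gas phase that comes to -48.5 kcal/mol. On the geometries optimised at B3LYP-D3(BJ)/def2-SVP, the saddle point's and those of the minima on both sides, the barrier in free energy (harmonic, 1 M) above the reactant at its lowest located minimum in the gas phase comes to 4.9 kcal/mol at B3LYP-D3(BJ)/def2-SVP, 4.7 kcal/mol at B3LYP-D3(BJ)/6-31G(d), 8.4 kcal/mol at PBE0-D3(BJ)/def2-SVP, 8.7 kcal/mol at ωB97X-D/6-311+G(d,p) and 8.4 kcal/mol at ωB97M-V/def2-TZVP. The blind forecast of 26.0 kcal/mol for the barrier in free energy (harmonic, 1 M) above the reactant at its lowest located minimum at ωB97M-V/def2-TZVP//B3LYP-D3(BJ)/def2-SVP in the gas phase lies 17.6 kcal/mol over the calculated value.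

Continuum media enter as a separate comparison. Going from the gas phase to the SMD (solvation model based on density) continuum model of acetonitrile at B3LYP-D3(BJ)/def2-SVP, in electronic energy, raises the barrier, counted from the reactant at its lowest located minimum, by 2.3 kcal/mol. Going from the gas phase to the SMD (solvation model based on density) continuum model of toluene at B3LYP-D3(BJ)/def2-SVP, in electronic energy, raises the barrier, counted from the reactant at its lowest located minimum, by 1.1 kcal/mol.

The geometry starts from C6-N9 at 1.52 Å at the reactant end of the path and N2-C5 at 1.51 Å. The saddle point has C6-N9 at 1.81 Å at the transition state; the forecast of 2.15 Å for C6-N9 is 0.34 Å longer than the calculated value. The same structure has N2-C5 at 1.84 Å; the forecast of 1.98 Å for N2-C5 is 0.14 Å longer than the calculated value and counts as a hit.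

By bond order is meant the Wiberg bond order in the IAO basis, by charge the IAO charge, at B3LYP-D3(BJ)/def2-SVP. The two breaking bonds appear as C6-N9 with a bond order of 0.57 at the transition state and N2-C5 with a bond order of 0.57. The ring bonds appear as C6-N1 with a bond order of 1.25, C5-C7 with a bond order of 1.25 and C7-N1 with a bond order of 1.58. The departing nitrogen pair has N9-N2 with a bond order of 2.33. C6-N9 has made 38% of its change in bond order, and N2-C5 has made 39% of its change in bond order. The saddle point has a synchronicity of 0.99 at the transition state. The two breaking bonds have made 38% of their change in bond order on average at the transition state. The blind forecast that the transition state would be early holds: the transition state is early.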